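Question: for the step `CC/[C:1]([CH:5]=[CH2:2])=[CH:8]/[CH:4]=[C:7]=O>>CC[C:1]1=[CH:5][CH2:2][C:7](=O)[CH:4]=[CH:8]1`, how high is the barrier, and how far does that number differ from one level of theory to the next?

Answer: start with the groups on the reacting atoms. C1 bears the ethyl group, a vinyl group made of C5 and its methylene end C2, and a double bond to C8. C8 carries one hydrogen and is joined to C4. C4 is the carbon end of the ketene group, double-bonded to C7, which bears the oxygen. C2 and C7 stand at the two ends of this chain of six carbons, so a ring closes there. C7-C2 forms, and it is the one new bond of the step. C5-C2 drops to a single bond, C8-C1 drops to a single bond and C7-C4 drops to a single bond. C1-C5 rises to a double bond and C4-C8 rises to a double bond. The product ring as drawn has six atoms, with the ethyl group still on C1, a methylene group at C2 and a ketone at C7.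

As drawn, from left to right, this step is a six-electron ring closure of a dienylketene to a cyclohexa-2,4-dienone.

The geometries of the saddle point and of the minima on both sides were optimised at B3LYP-D3(BJ)/def2-SVP, and every other level here is a single point on those geometries. That leaves three questions open. What does each other level do to the barrier? How high is the barrier at each level? And what reaction energy belongs to each?

What follows is electronic energy at B3LYP-D3(BJ)/def2-SVP in the gas phase wherever nothing else is named, with each barrier counted from the reactant at its lowest located minimum.

Take the shifts in turn, beginning with the dispersion term. At B3LYP-D3(BJ)/def2-SVP, in electronic energy, the D3(BJ) dispersion term lowers the barrier, counted from the reactant at its lowest located minimum, by 1.4 kcal/mol. The next shift belongs to a change of method on the same geometries. Going from B3LYP-D3(BJ)/def2-SVP to ωB97X-D/def2-SVP//B3LYP-D3(BJ)/def2-SVP, in electronic energy in the gas phase, raises the barrier, counted from the reactant at its lowest located minimum, by 1.9 kcal/mol. One shift remains. Going from B3LYP-D3(BJ)/def2-SVP to M06-2X/6-31G(d)//B3LYP-D3(BJ)/def2-SVP, in electronic energy in the gas phase, raises the barrier, counted from the reactant at its lowest located minimum, by 1.9 kcal/mol.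

The barriers themselves come in the same order of levels. The reactant faces a 10.6 kcal/mol barrier in electronic energy above the reactant at its lowest located minimum at B3LYP-D3(BJ)/def2-SVP in the gas phase. Next comes a 12.0 kcal/mol barrier in electronic energy above the reactant at its lowest located minimum at B3LYP/def2-SVP//B3LYP-D3(BJ)/def2-SVP in the gas phase. The saddle point then carries a 12.6 kcal/mol barrier in electronic energy above the reactant at its lowest located minimum at ωB97X-D/def2-SVP//B3LYP-D3(BJ)/def2-SVP in the gas phase. The series closes with a 12.6 kcal/mol barrier in electronic energy above the reactant at its lowest located minimum at M06-2X/6-31G(d)//B3LYP-D3(BJ)/def2-SVP in the gas phase.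

Now the two ends of the step, in that order of levels once more. From `C=C/C(=C\C=C=O)CC` to `CCC1=CCC(=O)C=C1`, the calculation finds a reaction energy in electronic energy between the separate, relaxed molecules of the two sides at B3LYP-D3(BJ)/def2-SVP in the gas phase that comes to -26.2 kcal/mol. Next stands a reaction energy in electronic energy between the separate, relaxed molecules of the two sides at B3LYP/def2-SVP//B3LYP-D3(BJ)/def2-SVP in the gas phase that comes to -25.2 kcal/mol. Then comes a reaction energy in electronic energy between the separate, relaxed molecules of the two sides at ωB97X-D/def2-SVP//B3LYP-D3(BJ)/def2-SVP in the gas phase that comes to -30.0 kcal/mol. The last entry is a reaction energy in electronic energy between the separate, relaxed molecules of the two sides at M06-2X/6-31G(d)//B3LYP-D3(BJ)/def2-SVP in the gas phase that comes to -28.8 kcal/mol.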